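Student: Can you walk me through this step, starting from the structures?

Tutor: Gladly, and we will read it forward. Here is the reaction as drawn, with the reacting atoms labelled: `C[C:1]([CH3:8])=[CH:7][CH-:3][N+:4]#[C:5]C1CCCC1>>C[C:1](=[CH2:8])/[CH:7]=[CH:3]\[N:4]=[CH:5]\C1CCCC1`.

Begin on the left, at the groups around the reacting atoms. C1 carries a plain methyl group and a second methyl carbon, C8, which holds H8 among its three hydrogens. C1 is double-bonded to C7, and C7, with one hydrogen, is joined to C3. C3 has one hydrogen and the formal negative charge. Next along the chain comes N4 with the formal positive charge, tied to C5 by a triple bond, and C5 carries a five-membered carbon ring.

Now compare the right side. The former H8 sits on C5, so H8-C5 forms and H8-C8 breaks. C8-C1 rises to a double bond, C1-C7 drops to a single bond and C7-C3 rises to a double bond. N4 and C5 are joined by a double bond there, and the formal charges are gone. Counting along the chain from C8 gives C1, C7, C3, N4 and C5, so C5 is the sixth atom of the chain.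

The step drawn here, read from left to right, is a [1,6] shift of hydrogen from a methyl group, cis to the dipole on the far carbon of the vinyl group, to the nitrile carbon of a C-vinyl nitrile ylide, giving a 2-azatriene.

Before we follow the path, one convention for the energies: unless the sentence names something else, read every energy as electronic energy at B3LYP-D3(BJ)/def2-SVP in the gas phase and every barrier as measured from the minimum at the reactant end of the path. One for the bonds as well: the bond orders are of Wiberg's kind, in the IAO basis.

The atoms to watch are H8, C8 and C5. The point at 5% of the stretch of the path in which the bonds change has an electronic energy at B3LYP-D3(BJ)/def2-SVP in the gas phase of 4.6 kcal/mol above the minimum at the reactant end of the path, with 2.07 Å for H8-C5 (bond order 0.05), 1.11 Å for H8-C8 (0.89).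

Where along the stretch does the transition state lie? 64% of the stretch of the path in which the bonds change lies before the transition state. And judged by the bond orders, is it early, central or late? Early or late is judged here by the bond orders: on average the two forming and breaking bonds have come 45% of their way at the transition state (early under 40%, late over 60%), which makes it central; the place on the way, in per cent of the stretch, is a second measure. The path has a single stage.

How high is the climb to the transition state? The calculation gives a barrier of 11.5 kcal/mol in electronic energy above the minimum at the reactant end of the path at B3LYP-D3(BJ)/def2-SVP in the gas phase. Beside it stands a barrier of 13.6 kcal/mol in electronic energy above the minimum at the reactant end of the path at ωB97M-V/def2-TZVP//B3LYP-D3(BJ)/def2-SVP in the gas phase.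

Now return to H8, C8 and C5 on the other side of the climb. The point at 99% of the stretch of the path in which the bonds change has an electronic energy at B3LYP-D3(BJ)/def2-SVP in the gas phase of 2.8 kcal/mol below the minimum at the reactant end of the path, with 1.11 Å for H8-C5 (bond order 0.87), 2.01 Å for H8-C8 (0.05).

The path goes on beyond the point at 99% of that stretch: the energy there is still 14.5 kcal/mol above the minimum at the product end of the path. The step has a -17.3 kcal/mol reaction energy in electronic energy between the minima at the two ends of the path at B3LYP-D3(BJ)/def2-SVP in the gas phase.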